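What could the forecaster see? The structures, the bonds that change, the level, the medium and the question asked. What could it not see? Any number of the calculation. I start where it started, with the drawing.

`C[C@@H]1[C@@H](Sc2ccccc2)[C@@H:4]2[CH:2]=[N:6][C@H:7]1[N:8]=[N:5]2>>C[C@@H]1[C@@H](Sc2ccccc2)[CH:4]=[CH:2][N:6]=[CH:7]1.[N:5]#[N:8]`

As drawn, from left to right, this step is a retro-Diels-Alder loss of dinitrogen from the bicyclic adduct of an azine and an alkene.

I read the reactant atom by atom. C4 and C7 are the two bridgeheads of a bicyclic skeleton. Three bridges of two atoms each join them. One bridge is C2 and N6, linked by a double bond. One bridge is N5 and N8, also linked by a double bond. The third is a pair of saturated carbons. The carbon next to C4 carries the phenylthio group, and the carbon next to C7 carries the methyl group.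

Now the changes as drawn. C4-N5 breaks. N8-C7 breaks. That frees N5 and N8 as dinitrogen, so N5-N8 rises to a triple bond. What stays behind is a six-membered ring. In that ring C4-C2 rises to a double bond, C7-N6 rises to a double bond, and N6-C2 drops to a single bond. The two saturated carbons keep their groups.

Now the forecast. The forecaster reasoned that a very stable small molecule leaves here. The forecaster thought the product ring should gain conjugation. The forecaster concluded that the step should release a lot of energy. From that driving force it expected an early transition state. The forecaster pictured both breaking bonds as only moderately stretched there. The forecaster argued that loss of dinitrogen toward a conjugated product should be facile. The forecaster guessed one figure for the barrier and one length for each breaking bond.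

I go to the calculation now, one question at a time. I take the saddle point first. The optimised structure there has a single imaginary frequency of 497i cm-1. The path has a single stage. I look at the motion in that mode. Of the stretching of the two breaking bonds in the imaginary mode, C4-N5 makes up 56%.

Next I take the lengths, one bond and then the other. The path opens with a C4-N5 distance of 1.51 Å at the reactant end of the path. The saddle point has a C4-N5 distance of 1.87 Å at the transition state. The forecast of 2.12 Å for C4-N5 is 0.25 Å longer than the calculated value.

I turn to the bond at the other bridgehead. The path opens with an N8-C7 distance of 1.51 Å at the reactant end of the path. The saddle point has an N8-C7 distance of 1.78 Å at the transition state. The forecast of 2.24 Å for N8-C7 is 0.46 Å longer than the calculated value. Side by side, C4-N5 at the transition state, 1.87 Å, is longer than N8-C7, 1.78 Å.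

That settles the geometry. I turn to energy. Energies are given in electronic energy at PBE0-D3(BJ)/def2-TZVP//B3LYP-D3(BJ)/def2-SVP in the gas phase, unless something else is named, and a barrier is counted from the minimum at the reactant end of the path. The whole step carries a -29.8 kcal/mol reaction energy in electronic energy between the minima at the two ends of the path at PBE0-D3(BJ)/def2-TZVP//B3LYP-D3(BJ)/def2-SVP in the gas phase. For the climb, the calculation gives a barrier of 9.8 kcal/mol in electronic energy above the minimum at the reactant end of the path at PBE0-D3(BJ)/def2-TZVP//B3LYP-D3(BJ)/def2-SVP in the gas phase. The blind forecast of 24.0 kcal/mol for the barrier in electronic energy above the minimum at the reactant end of the path at PBE0-D3(BJ)/def2-TZVP//B3LYP-D3(BJ)/def2-SVP in the gas phase lies 14.2 kcal/mol over the calculated value.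

One measure remains. Lengths are one way to read the saddle point, and bond orders are the other. Bond orders are Wiberg bond orders in the IAO basis and charges are IAO charges, at B3LYP-D3(BJ)/def2-SVP. The breaking pair shows C4-N5 with a bond order of 0.55 at the transition state and N8-C7 with a bond order of 0.60. The bonds that stay show C4-C2 with a bond order of 1.25, N5-N8 with a bond order of 2.34 and C7-N6 with a bond order of 1.26. Beside them stands N6-C2 with a bond order of 1.58.

How far has each breaking bond come? C4-N5 has covered 41% of the way to its product bond order. N8-C7 has covered 35% of the way to its product bond order. The two breaking bonds have made 38% of their change in bond order on average, with a synchronicity of 0.93 at the transition state. The blind forecast that the transition state would be early holds: the transition state is early. PBE0-D3(BJ)/def2-TZVP puts this step's reaction energy too high: on the same geometries ωB97M-V/def2-TZVP gives -36.9 kcal/mol.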